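I begin with the drawing: `C(C)(=CCC[C@]1(C=Cc2c(O1)ccc([c:8]2[O-:9])C1=NN([C@@H](c2cccnc2)C1)C(=O)C)C)C.C([CH2:2][Br:6])=C>>O=C(N1[C@H](CC(=N1)c1[c:8](c2C=C[C@](Oc2cc1)(C)CCC=C(C)C)[O:9][CH2:2]C=C)c1cccnc1)C.[Br-:6]`. O9 carries the negative charge and stands on C8, a carbon of the benzene ring. One neighbour of C8 bears the carbon-nitrogen double bond of the acetylated ring. The other neighbour is a fusion carbon bearing the alkene of the oxygen ring. Now the second partner. C2 is a methylene carbon. It holds Br6, a vinyl group and two hydrogens.

The drawing shows a displacement of halide from an alkyl halide by an aryloxide.

I write down what has to change. O9-C2 forms. C2-Br6 breaks. The negative charge drawn on O9 in the reactant stands on Br6 in the product. The vinyl group on C2 is drawn the same on both sides.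

That leaves me with open questions. How long are the two reacting bonds at the saddle point? What is the angle at C2 there? Which partner gives up charge? How high does the barrier lie? I take them in turn.

I fix the two outer pictures. In the reactant I have C2-Br6 measuring 1.98 Å at the start of the path. In the product I have O9-C2 at 1.45 Å at the product end.

Now the saddle point. The computed structure has lengths of 2.09 Å for O9-C2 and 2.45 Å for C2-Br6 at the saddle. The angle at C2 comes next. The computation returns O9-C2-Br6 at 164° in the transition structure.

How far has each bond changed? For this question, charges and Wiberg bond orders were computed with GFN2-xTB. I read a bond order of 0.25 for O9-C2 in the transition state and a bond order of 0.49 for C2-Br6. The next bond to ask about is C8-O9. Here I find a bond order of 1.39 for C8-O9.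

Which partner gives up charge? On that count, the substrate has given up charge at the transition state, and the allyl bromide has taken up charge at the saddle point.

One question remains, and I turn to the height. Now for the energy: the zero is the two partners' complex, in gas-phase electronic energy, save where noted.

The neural network potential OrbMol v2 supplied both geometries and energies.

For this step, the computation gives a barrier of 12.9 kcal/mol. The barrier belongs to a single starting conformer. The potential was built to copy ωB97M-V in def2-TZVPD.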